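Question: for the reaction `C[N-:2][N+:1]#[C:7]C(F)(F)F.C[C:9](CC(F)(F)F)=[O:8]>>C[N:2]1[N:1]=[C:7](C(F)(F)F)[O:8][C@@:9]1(C)CC(F)(F)F`, follow the path from the two reactants to the cyclic product, and state where the transition state lies and how high the barrier is.

Answer: two bonds have to be made, C7-O8 and N2-C9. Nothing has to be broken outright. As drawn, C7-N1 drops to a double bond and O8-C9 drops to a single bond.

In the nitrile imine, N2 carries the methyl group and the negative formal charge, N1 carries the positive formal charge, and C7 carries a trifluoromethyl group. In the ketone, C9 carries a methyl group and a trifluoroethyl group, and O8 is doubly bonded to C9. N1 stays bonded to both N2 and C7, so the new bonds close a ring of five atoms: N2, N1, C7, O8 and C9. In the product as drawn, O8 has two single bonds, one to C7 and one to C9, and N2 has three, to N1, to C9 and to its methyl carbon. C9 has four different neighbours there, and the drawing gives one configuration at it. No formal charge remains on N1 or N2. As drawn, from left to right, this step is a 1,3-dipolar cycloaddition of a nitrile imine to a carbonyl group.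

Unless something else is named, an energy here is an electronic energy at B3LYP-D3(BJ)/def2-SVP in the gas phase and a barrier is counted from the complex of the two partners. The bond orders are of Wiberg's kind, in the IAO basis and the charges are IAO charges.

The pairs of atoms to watch are C7 with O8 and N2 with C9. 25% into the stretch of the path in which the bonds change, the electronic energy at B3LYP-D3(BJ)/def2-SVP in the gas phase stands at 10.5 kcal/mol above the complex of the two partners; C7-O8 is 2.17 Å long (bond order 0.15), N2-C9 is 2.37 Å long (0.15).

Where along this stretch does the transition state lie? The transition state is reached at 39% of the stretch of the path in which the bonds change. How high is that point? The calculation gives a barrier of 11.9 kcal/mol at B3LYP-D3(BJ)/def2-SVP in the gas phase, in electronic energy, above the complex of the two partners. Beside it stands a barrier of 13.8 kcal/mol at ωB97M-V/def2-TZVP//B3LYP-D3(BJ)/def2-SVP in the gas phase, in electronic energy, above the complex of the two partners.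

Is this transition state early or late? Early or late is judged here by the bond orders: on average the two forming bonds have come 27% of their way at the transition state (early under 40%, late over 60%), which makes it early; the place on the way, in per cent of the stretch, is a second measure. The path runs in one stage.

Then C7-O8 and N2-C9 come up again. 100% into the stretch of the path in which the bonds change, the electronic energy at B3LYP-D3(BJ)/def2-SVP in the gas phase stands at 28.0 kcal/mol below the complex of the two partners; C7-O8 is 1.39 Å long (bond order 0.98), N2-C9 is 1.56 Å long (0.90). The path goes on beyond the point at 100% of that stretch: the energy there is still 14.4 kcal/mol above the minimum at the product end of the path. In the calculation the step has a reaction energy of -42.4 kcal/mol at B3LYP-D3(BJ)/def2-SVP in the gas phase, in electronic energy, between the minima at the two ends of the path.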